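Which bonds have to be made and which broken in `CO[C:1](C)=[C:3]=O.C1C[CH:9]=[CH:4]1>>CO[C@:1]1(C)[C:3](=O)[C@H:4]2CC[C@@H:9]12`?

As drawn, from left to right, this step is a [2+2] cycloaddition of a ketene with an alkene to a cyclobutanone.

What changes between the labelled atoms? C1-C9 forms, and C3-C4 forms; these are the two new bonds. Nothing is severed outright. C1-C3 drops to a single bond, and C4-C9 drops to a single bond.

What are the two molecules on the left? The ketene `CO[C:1](C)=[C:3]=O` has a chain of two double bonds running from C1 through C3 to the oxygen. The partner `[CH:9]1=[CH:4]CC1` is cyclobutene, a four-membered ring. Its double bond lies between C4 and C9.

What sits at the reacting atoms? C1 carries a methoxy group and a methyl group and has no hydrogen. C4 and C9 each carry one hydrogen, and a bridge of two methylene groups links them.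

What stands on the right? There is one molecule, `CO[C@:1]1(C)[C:3](=O)[C@H:4]2CC[C@H:9]21`, made of two four-membered rings that share one edge. That shared edge is C4-C9. The ring new to the product contains C1, C3, C4 and C9, and C3 is its carbonyl carbon. As drawn, C1, C4 and C9 are stereocentres.

A reaction energy here is the product side's energy less the reactant side's, taken between the separate, relaxed molecules of the two sides; the class is one in which two molecules become one; everything here is at B3LYP-D3(BJ)/def2-SVP in the gas phase, the geometries and harmonic frequencies too. The electronic reaction energy of this step, -40.1 kcal/mol, becomes -36.0 kcal/mol with zero-point energy: the correction amounts to +4.1 kcal/mol. Every vibration keeps some energy even at absolute zero, its zero-point energy; two molecules end as one, so free motion has turned into further vibrations, and the product side holds more zero-point energy. Whatever the class, over 22,029 computed steps in which two molecules become one, the largest with 28 non-hydrogen atoms, the median correction is +4.5 kcal/mol, four in five from +3.4 kcal/mol to +5.6 kcal/mol; a step of an unknown class can go by this: add 4.5 kcal/mol to its electronic reaction energy, give or take 1.1 kcal/mol. That count is mostly of cycloadditions, though, and a whole class of any kind can lie outside its margin. Counting this class alone, 85 steps give a median correction of +4.1 kcal/mol, four in five between +3.5 kcal/mol and +5.0 kcal/mol; this step's own correction lies inside that range. With the class known, add 4.1 kcal/mol to a further step's electronic reaction energy to get the one with zero-point energy, with a margin of 0.9 kcal/mol, as far as that range reaches from the median; the two margins come from how far the corrections scatter; the error of the level itself is in neither. The coarser rule, worked on this step, gives -35.6 kcal/mol where the calculation has -36.0 kcal/mol: 0.4 kcal/mol apart, inside the coarser rule's margin of 1.1 kcal/mol. The class's rule on this step: -40.1 kcal/mol plus 4.1 kcal/mol gives -36.0 kcal/mol, which is the computed value to the tenth; on this step the class's rule is the closer of the two.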